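How high is the barrier when an aromatic ring has to swing through the plane of its partner? We begin at the board, with a marker in hand, and we read every atom around the axis before we quote any energy. Both geometries and energies are those of the neural network potential OrbMol v2. Our first job is to draw.

First we put up `[c:5]1(-[c:2]2[n:1]c(c(NC(CC)CC)n[c:6]2CC)CC)[c:7](N([CH3:4])C)cc(n[cH:3]1)C`, molecule A. C5-C2 joins a pyridine ring to a pyrazine ring. The pyridine ring carries a methyl group and a dimethylamino group, and the pyrazine ring carries ethyl groups and a secondary amine with a branched alkyl chain. Of the four atoms beside the axis of molecule A, C3 bears a hydrogen, C7 bears a nitrogen substituent, N1 is bare and C6 bears a methylene carbon. At the transition state C7 of molecule A faces N1 and C3 faces C6. Where C7 of molecule A passes N1, H4···N1 closes to 2.43 Å in the transition structure.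

Next we put up `C(c1cnccc1)[n:10]1[c:12]([n:13]nn1)-[c:14]1[cH:8]c(Cl)cc[c:9]1[Cl:11]`, molecule B. C14-C12 joins a benzene ring with chlorine atoms to a tetrazole ring, and the methylene carbon on that tetrazole leads out to a pyridine ring. Of the four atoms beside the axis of molecule B, N10 bears a methylene carbon, N13 is bare, C9 bears a chlorine and C8 bears a hydrogen. Going through the plane brings C9 of molecule B past N13 and C8 past N10. Where C9 of molecule B passes N13, Cl11···N13 closes to 2.89 Å at the saddle.

Last comes `C(C1NCCN=1)[NH:22][c:18]1ccc[cH:21][c:20]1-[c:23]1[n:15](nc[n:17]1)[CH2:16]CC`, molecule C. C23-C20 joins a triazole ring to a benzene ring. A propyl chain hangs from the triazole, and on the benzene ring the amine nitrogen N22 leads through a methylene carbon to an imidazoline ring. Next to the axis of molecule C, N15 bears a methylene carbon, N17 is bare, C18 bears a nitrogen substituent and C21 bears a hydrogen. In the flat form of molecule C N15 lines up with C21, and N17 with C18. At the saddle point, where N15 of molecule C meets C21, H16···H21 is down to 1.88 Å. A turn about C18-N22 of molecule C comes with the motion.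

We step back and look at the set together. Each shows a rotation around the bond linking two aromatic rings, by way of the flat form. On the board the same layout recurs: a bare ring nitrogen on one edge of the axis and a carbon with a hydrogen on the other. The molecules differ in more than the groups beside the axis. Each structure has its own pair of rings and its own outer chains. How do the barriers rank?

We trace the angle at each axis along its path. At the transition state the twist of one ring against the other of molecule A comes to 4°; it is about 65° in the first minimum and about 60° in the second minimum. The twist about C14-C12 of molecule B moves from about 70° through 1° at the saddle to about 70°. The angle between the two ring planes of molecule C is about 50° in the first minimum, 0° at the saddle and about 50° in the second minimum.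

Now we write the energies beside the structures. Barriers count from the starting minimum, as gas-phase electronic energy. We read a barrier of 14.3 kcal/mol for molecule A and a 9.1 kcal/mol barrier for molecule B. The last path gives us a saddle point 3.8 kcal/mol above the start for molecule C. One starting conformer of each molecule was followed. The step of molecule A ends 1.7 kcal/mol above its start. The second minimum of molecule B sits 1.4 kcal/mol above the first. The second minimum of molecule C sits 1.1 kcal/mol above the first. The potential aims to copy ωB97M-V/def2-TZVPD. We hold to the paths we have traced on the board. Each molecule has one located saddle point here, and others may exist. We come back to our question of rank, with the numbers lined up in a column. The barriers rise in the order molecule C, molecule B, molecule A.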